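`CC(C)O[C@@H:4]1[CH2:7][CH:6]=[N:9]1`

Note to self: start with the substituents. This ring carries one substituent, an isopropoxy group, and it sits on C4, attached through its oxygen. C4 also has one hydrogen. On one side of C4 lies C7, a methylene carbon with two hydrogens and no other group. On the other side lies N9, which carries no substituent at all. C6 has one hydrogen and nothing else.

The reactant, `CC(C)O[C@@H:4]1[CH2:7][CH:6]=[N:9]1`, is a four-membered ring with one double bond in it. Going round the ring, the atoms are C4, C7, C6 and N9, and N9 closes back onto C4. The double bond lies between C6 and N9. C4 is drawn with a defined configuration, and it is the one stereocentre in the molecule.

The ring opens in one step. C7-C4 breaks, C7-C6 rises to a double bond, N9-C4 rises to a double bond, and C6-N9 drops to a single bond. No new connection appears between atoms that were apart, and no hydrogen changes its carbon.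

The product is the open chain `CC(C)O/[CH:4]=[N:9]/[CH:6]=[CH2:7]`. The four ring atoms now run in a line from C4 through N9 and C6 to C7. The isopropoxy group stays on C4, which keeps its one hydrogen and has lost its stereocentre. N9 stands in the middle of the chain and still has no substituent. C6 keeps its hydrogen, and C7 is now a terminal methylene end with both of its hydrogens. The isopropyl part of the ether is untouched from start to finish.

This reaction's class has a card, which rests on 46 reactions of our own computing; each is, as drawn, a four-electron ring opening of a 1-azetine, and has a path that joins its two ends; all of them are computed here along the path that forms the new carbon-nitrogen double bond in the (E) form, and start from a 1-azetine with a group at position 4, the saturated carbon on nitrogen. The level is ωB97M-V/def2-TZVP//B3LYP-D3(BJ)/def2-SVP in the gas phase, the energies are electronic, and a barrier counts from the minimum at the reactant end of the path. On the card the middle eight tenths of the barriers run from 26.7 kcal/mol to 34.4 kcal/mol, around a median of 30.6 kcal/mol. With each member left out in turn, the median of the others misses its barrier by 2.3 kcal/mol on the mean and comes within two kcal/mol for 59% of them. Made without this reaction, the estimate is 30.6 kcal/mol. The barrier from the calculation itself is 22.1 kcal/mol. Among the card's barriers this one lies under the lower end of the span that holds eight of ten. The estimate is 8.5 kcal/mol too high; this miss is larger than the card's mean error, 2.3 kcal/mol. At the saddle point, for C7-C4 the card's middle eight tenths run from 2.06 Å to 2.11 Å, the card's estimate is 2.09 Å, the calculated length 2.04 Å. Judged by how far the bond changes have come, the transition state is central.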